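The ring in which the bonds change holds five atoms at the saddle point of this step, `CC[S@:7](=O)[O:4][CH2:8][C:2]#[C:3]c1ccc(F)cc1>>CC[S:7](=O)(=[O:4])[C:3](c1ccc(F)cc1)=[C:2]=[CH2:8]`. Its members are S7, O4, C8, C2 and C3.

The step drawn here, read from left to right, is a [2,3] rearrangement of a propargyl sulfinate to an allenyl sulfone.

Which bonds does the drawing change? In the reactant, S7 carries the ethyl group and two oxygens, one of them O4. O4 is bonded to the methylene carbon C8, and C8 is bonded to C2, one end of the triple bond C3-C2. The aryl group stands on C3. In the product, C3-S7 is a new bond and C8-O4 is lost. O4-S7 rises to a double bond, C2-C8 rises to a double bond, and C3-C2 drops to a double bond. S7 keeps its ethyl group, C3 keeps its aryl group, and C8 is now a methylene end of the allene.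

Where was the geometry found? The saddle point and the minima on both sides were optimised at B3LYP-D3(BJ)/def2-SVP. Two questions remain open. How high is the barrier on those geometries, and how far does its number differ from level to level?

Take the geometry's own level. Unless something else is named, barriers are counted from the reactant at its lowest located minimum and given in electronic energy, in the gas phase, at B3LYP-D3(BJ)/def2-SVP. For this step the calculation gives a barrier that comes to 34.1 kcal/mol above the reactant at its lowest located minimum, in electronic energy at B3LYP-D3(BJ)/def2-SVP in the gas phase. Between the two ends it gives a reaction energy that comes to 0.9 kcal/mol between the reactant and the product, each at its lowest located minimum, in electronic energy at B3LYP-D3(BJ)/def2-SVP in the gas phase.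

What comes from M06-2X/6-31G(d), a single point on each of those geometries? The saddle point stands at a barrier that comes to 40.0 kcal/mol above the reactant at its lowest located minimum, in electronic energy at M06-2X/6-31G(d)//B3LYP-D3(BJ)/def2-SVP in the gas phase. The two ends are separated by a reaction energy that comes to 1.0 kcal/mol between the reactant and the product, each at its lowest located minimum, in electronic energy at M06-2X/6-31G(d)//B3LYP-D3(BJ)/def2-SVP in the gas phase. How large is the shift in the barrier? Set against B3LYP-D3(BJ)/def2-SVP, M06-2X/6-31G(d)//B3LYP-D3(BJ)/def2-SVP raises the barrier, counted from the reactant at its lowest located minimum, by 5.9 kcal/mol; both barriers are in electronic energy in the gas phase.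

One level remains, again as single points on the geometries already found. Here the computed result is a barrier that comes to 34.2 kcal/mol above the reactant at its lowest located minimum, in electronic energy at ωB97X-D/def2-TZVP//B3LYP-D3(BJ)/def2-SVP in the gas phase. For the two ends this level returns a reaction energy that comes to -12.5 kcal/mol between the reactant and the product, each at its lowest located minimum, in electronic energy at ωB97X-D/def2-TZVP//B3LYP-D3(BJ)/def2-SVP in the gas phase. And the shift in the barrier this time? Set against B3LYP-D3(BJ)/def2-SVP, ωB97X-D/def2-TZVP//B3LYP-D3(BJ)/def2-SVP moves the barrier, counted from the reactant at its lowest located minimum, by 0.1 kcal/mol: the two values count as about the same; both barriers are in electronic energy in the gas phase.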